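Up on the board we have two molecules and what they become: `C[CH2:7][OH:6].C[C:8](CC(F)(F)F)=[O:5]>>C[CH:7]=[O:6].C[C@H:8](CC(F)(F)F)[OH:5]`. Let us read the left side slowly. C7 carries a methyl group, the oxygen O6 and the hydrogen H7, and O6 holds H6. C8 carries a methyl group and a methylene that leads on to the trifluoromethyl group, and it is double-bonded to O5. Across the arrow, H7-C8 forms and H6-O5 forms, while H7-C7 breaks and O6-H6 breaks. C7-O6 rises to a double bond, and C8-O5 drops to a single bond. As drawn, from left to right, this step is an uncatalysed transfer of two hydrogens from an alcohol to a carbonyl group.

What number do we call the barrier of this one saddle point? Which kind of energy do we use, and from which zero do we count? We keep the same saddle point throughout, and only the way of counting moves. Here the level is ωB97M-V/def2-TZVP//B3LYP-D3(BJ)/def2-SVP in the gas phase, energies are told in electronic energy and a barrier is measured from the separated molecules, save where something else is named. The calculation gives the step a barrier that comes to 28.9 kcal/mol in electronic energy above the separated molecules at ωB97M-V/def2-TZVP//B3LYP-D3(BJ)/def2-SVP in the gas phase.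

Now we walk through the kinds of energy. We bring in the zero-point term, and the step stands at a barrier that comes to 26.1 kcal/mol in electronic energy with zero-point energy above the separated molecules at ωB97M-V/def2-TZVP//B3LYP-D3(BJ)/def2-SVP in the gas phase. Enthalpy comes next, with a barrier that comes to 25.3 kcal/mol in enthalpy above the separated molecules at ωB97M-V/def2-TZVP//B3LYP-D3(BJ)/def2-SVP in the gas phase. Passing on to free energy, we write down a barrier that comes to 38.6 kcal/mol in free energy (harmonic, 1 atm) above the separated molecules at ωB97M-V/def2-TZVP//B3LYP-D3(BJ)/def2-SVP in the gas phase. The treatment of the low modes brings us to a barrier that comes to 39.2 kcal/mol in free energy (low modes after Grimme, 1 atm) above the separated molecules at ωB97M-V/def2-TZVP//B3LYP-D3(BJ)/def2-SVP in the gas phase.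

The standard state of a free energy for dissolved molecules is the reference concentration to which every species in the balance is referred. With that reference, the harmonic treatment gives a barrier that comes to 36.7 kcal/mol in free energy (harmonic, 1 M) above the separated molecules at ωB97M-V/def2-TZVP//B3LYP-D3(BJ)/def2-SVP in the gas phase. The low-mode treatment on the same reference gives a barrier that comes to 37.3 kcal/mol in free energy (low modes after Grimme, 1 M) above the separated molecules at ωB97M-V/def2-TZVP//B3LYP-D3(BJ)/def2-SVP in the gas phase.

From where else can we count? The step also has a barrier that comes to 36.4 kcal/mol in electronic energy above the complex of the two partners at ωB97M-V/def2-TZVP//B3LYP-D3(BJ)/def2-SVP in the gas phase. The free-energy count on the same zero shows a barrier that comes to 34.1 kcal/mol in free energy (harmonic, 1 M) above the complex of the two partners at ωB97M-V/def2-TZVP//B3LYP-D3(BJ)/def2-SVP in the gas phase. How far apart do the two zeros lie? Counted from the complex of the two partners the barrier in electronic energy at B3LYP-D3(BJ)/def2-SVP in the gas phase is 12.7 kcal/mol higher than counted from the separated molecules. The depth of the complex is no sharp number here: in a double-zeta basis close partners borrow each other's basis functions, and that lowers both the complex and the transition state by a few kcal/mol against the separated molecules.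

Where does the step lead? The path has a reaction energy of 2.2 kcal/mol in electronic energy between the minima at the two ends of the path at B3LYP-D3(BJ)/def2-SVP in the gas phase. The step shows a reaction energy of 0.4 kcal/mol in electronic energy between the minima at the two ends of the path at ωB97M-V/def2-TZVP//B3LYP-D3(BJ)/def2-SVP in the gas phase.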